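I look at the drawing before anything else: `Clc1ccccc1[N:2]=[N+:4]=[N-:6].C1C[CH:8]=[CH:9]O1>>Clc1ccccc1[N:2]1[N:4]=[N:6][C@H:9]2OCC[C@@H:8]12`. N2 carries the aryl ring, and that ring has a chlorine in the ortho position. N6 is the bare terminal nitrogen of the azide. C9 carries the ring oxygen. C8 carries a ring methylene. Now I commit to what has to change. As drawn, from left to right, this step is a 1,3-dipolar cycloaddition of an azide to an alkene. Two bonds form, N2-C8 and N6-C9. The product has a new ring of five atoms. C8-C9 drops to a single bond. N2-N4 drops to a single bond.

Two questions remain: how high is the climb, and where does the step end? The forecaster reasoned that the azide would have to bend out of its linear shape. It reasoned that this enol ether would react more readily than a plain alkene. It expected the ortho chlorine to make the azide a better partner. For the energy of the whole step, the forecaster reasoned that trading two pi bonds for two sigma bonds would take the step downhill. It also expected the aryl nitrogen to give up its conjugation with the azide unit.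

I settle the terms now: unless the sentence names something else, read every energy as electronic energy at ωB97M-V/def2-TZVP on geometries from B3LYP-D3(BJ)/def2-SVP in the gas phase and every barrier as measured from the separated molecules. The calculation places the saddle point at an 18.3 kcal/mol barrier above the separated molecules, in electronic energy at ωB97M-V/def2-TZVP//B3LYP-D3(BJ)/def2-SVP in the gas phase. The blind forecast of 17.0 kcal/mol for the barrier in electronic energy above the separated molecules at ωB97M-V/def2-TZVP//B3LYP-D3(BJ)/def2-SVP in the gas phase proved 1.3 kcal/mol too low, which counts as a hit.

That is the bare electronic energy, and I go through the other kinds one at a time. Zero-point energy is the vibrational energy that a molecule keeps even at absolute zero. With that term included, I have a 19.5 kcal/mol barrier above the separated molecules, in electronic energy with zero-point energy at ωB97M-V/def2-TZVP//B3LYP-D3(BJ)/def2-SVP in the gas phase. Enthalpy is next, and the saddle point stands at an 18.8 kcal/mol barrier above the separated molecules, in enthalpy at ωB97M-V/def2-TZVP//B3LYP-D3(BJ)/def2-SVP in the gas phase. Free energy comes after that, and I write down a 33.4 kcal/mol barrier above the separated molecules, in free energy (harmonic, 1 atm) at ωB97M-V/def2-TZVP//B3LYP-D3(BJ)/def2-SVP in the gas phase. Changing the treatment of the low modes brings me to a 33.7 kcal/mol barrier above the separated molecules, in free energy (low modes after Grimme, 1 atm) at ωB97M-V/def2-TZVP//B3LYP-D3(BJ)/def2-SVP in the gas phase. Changing the standard state of the harmonic value gives a 31.5 kcal/mol barrier above the separated molecules, in free energy (harmonic, 1 M) at ωB97M-V/def2-TZVP//B3LYP-D3(BJ)/def2-SVP in the gas phase. The same change on the Grimme value gives a 31.8 kcal/mol barrier above the separated molecules, in free energy (low modes after Grimme, 1 M) at ωB97M-V/def2-TZVP//B3LYP-D3(BJ)/def2-SVP in the gas phase.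

So far I have counted from the separated molecules. The complex of the two partners is a starting point of its own. From that minimum, the step faces a 24.6 kcal/mol barrier above the complex of the two partners, in electronic energy at ωB97M-V/def2-TZVP//B3LYP-D3(BJ)/def2-SVP in the gas phase. The free-energy count from the same minimum stands at a 26.7 kcal/mol barrier above the complex of the two partners, in free energy (low modes after Grimme, 1 atm) at ωB97M-V/def2-TZVP//B3LYP-D3(BJ)/def2-SVP in the gas phase. How far apart do the two zeros lie? Counted from the complex of the two partners the barrier in electronic energy at B3LYP-D3(BJ)/def2-SVP in the gas phase is 8.1 kcal/mol higher than counted from the separated molecules. The depth of the complex is no sharp number here: in a double-zeta basis close partners borrow each other's basis functions, and that lowers both the complex and the transition state by a few kcal/mol against the separated molecules.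

Now I turn to where the step leads. The path ends with a reaction energy of -27.1 kcal/mol between the minima at the two ends of the path, in electronic energy at ωB97M-V/def2-TZVP//B3LYP-D3(BJ)/def2-SVP in the gas phase. The step also carries a reaction energy of -20.9 kcal/mol between the minima at the two ends of the path, in electronic energy at B3LYP-D3(BJ)/def2-SVP in the gas phase. The two sides stand at a reaction energy of -33.4 kcal/mol between the separate, relaxed molecules of the two sides, in electronic energy at ωB97M-V/def2-TZVP//B3LYP-D3(BJ)/def2-SVP in the gas phase. The blind forecast of -31.0 kcal/mol for the reaction energy in electronic energy between the separate, relaxed molecules of the two sides at ωB97M-V/def2-TZVP//B3LYP-D3(BJ)/def2-SVP in the gas phase proved 2.4 kcal/mol too high.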